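The forecaster saw the structures, the bonds that change, the level and the medium, and it saw no number of the calculation. The drawing is where everything starts: `C[c:1]1[n:10][n:2][cH:6][n:8][n:5]1.CC[C:11](C(=O)OC)=[CH2:7]>>CC[C@@:11]1(C(=O)OC)[C@@:1]2(C)[N:10]=[N:2][C@H:6]([N:8]=[N:5]2)[CH2:7]1`. Two bonds form, C1-C11 and C6-C7.

The step drawn here, read from left to right, is a Diels-Alder reaction of an azine with an alkene.

Partner A is `C[c:1]1[n:10][n:2][cH:6][n:8][n:5]1`, which bears C1, N2, N5, C6, N8 and N10, and partner B is `[CH2:7]=[C:11](CC)C(=O)OC`, which bears C7 and C11. C1 carries the methyl group and C6 a hydrogen. C11 carries the ethyl group and the ester group, and C7 is the methylene end of the double bond. C1-C11 joins two substituted carbons, and C6-C7 joins the two ends that bear neither a methyl nor an ethyl group. In the product N5-N8 and N10-N2 are drawn as double bonds, and C11-C7 is drawn as a single bond.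

How high should the climb be? The forecaster reasoned that partner A would be an electron-poor ring and that the ester group would drain electron density from the double bond of partner B. That mismatch should raise the barrier. The methyl group on C1 was thought to add a little electron density to a ring that would gain nothing from it. The forecaster concluded that this mismatch and the substituents at C1 and C11 would set the height.

How long should the forming bonds be at the saddle point? The forecaster reasoned that C1 and C11 would be the difficult pair, with the methyl group on one side and the ethyl and ester groups on the other. The forecaster expected C1-C11 to stay long. C6-C7, between the two bare ends, should be short.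

Where on the path should the saddle point lie? The forecaster assumed that it would stand on the reactant side, with the forming bonds still long and the ring distant from its final geometry. The forecaster concluded that the transition state would be early.

Now the calculation, and the height of the climb comes first. Barriers are counted from the complex of the two partners; unless something else is named they are given in electronic energy, in the gas phase, at ωB97M-V/def2-TZVP//B3LYP-D3(BJ)/def2-SVP. The barrier in electronic energy above the complex of the two partners in the gas phase, always with the saddle point and the minima on both sides as optimised at B3LYP-D3(BJ)/def2-SVP, comes to 18.2 kcal/mol at B3LYP-D3(BJ)/def2-SVP, 21.5 kcal/mol at B3LYP/6-31G(d), 20.8 kcal/mol at ωB97X-D/6-311+G(d,p), 22.3 kcal/mol at ωB97X-D/def2-TZVP and 20.4 kcal/mol at ωB97M-V/def2-TZVP. The blind forecast of 23.0 kcal/mol for the barrier in electronic energy above the complex of the two partners at ωB97M-V/def2-TZVP//B3LYP-D3(BJ)/def2-SVP in the gas phase lies 2.6 kcal/mol over the calculated value.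

What kind of path carries that barrier? The path has a single stage, and it comes with a -14.6 kcal/mol reaction energy in electronic energy between the minima at the two ends of the path at ωB97M-V/def2-TZVP//B3LYP-D3(BJ)/def2-SVP in the gas phase.

What does it cost to bring the partners into shape? The electronic distortion energy of partner A at B3LYP-D3(BJ)/def2-SVP in the gas phase, 20.2 kcal/mol, is larger than that of partner B, 11.1 kcal/mol. Between the two distorted partners the calculation has an electronic interaction energy of -23.8 kcal/mol between the two distorted partners at the transition state at B3LYP-D3(BJ)/def2-SVP in the gas phase.

Then the forming bonds, one at a time. The optimised structure has C1-C11 measuring 2.38 Å at the transition state. The forecast of 2.48 Å for C1-C11 is 0.10 Å longer than the calculated value and counts as a hit. The saddle point also has C6-C7 measuring 1.96 Å. The forecast of 2.14 Å for C6-C7 is 0.18 Å longer than the calculated value. The product has C1-C11 measuring 1.60 Å at the product end of the path and C6-C7 measuring 1.55 Å.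

That leaves the question of where the saddle point stands on the path. Charges are IAO charges and bond orders are Wiberg bond orders in the IAO basis, at B3LYP-D3(BJ)/def2-SVP. The bond order of C6-C7 at the transition state, 0.47, is larger than that of C1-C11, 0.26. In the ring, the two nitrogen-nitrogen bonds come to an N5-N8 bond order of 1.61 at the transition state and an N10-N2 bond order of 1.61. C1-C11 has covered 30% of the way to its product bond order, and C6-C7 has covered 50% of the way to its product bond order. On average the two forming bonds stand at 40% of their change in bond order. The blind forecast that the transition state would be early holds: the saddle point is early.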